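The forecaster saw the structures and the bonds that change, and saw no number of the calculation. The reaction as drawn is `[CH:3]#[N+:8][NH-:6].C[C:5](C1CCCC1)=[CH2:9]>>C[C@:5]1(C2CCCC2)[NH:6][N:8]=[CH:3][CH2:9]1`. As drawn, from left to right, this step is a 1,3-dipolar cycloaddition of a nitrile imine to an alkene. Partner A is `[CH:3]#[N+:8][NH-:6]`, which bears C3, N6 and N8, and partner B is `[CH2:9]=[C:5](C)C1CCCC1`, which bears C5 and C9.

Anyone can read a few things off the drawing. Two bonds form, C3-C9 and N6-C5, and they close a ring of five atoms: C3, C9, C5, N6 and N8. C5 bears a methyl group and a cyclopentyl group, and C9 is a methylene end. C9-C5 drops to a single bond, and C3-N8 drops from a triple to a double bond. The drawing leaves three things open: how high the barrier is, how long the forming bonds are at the saddle point, and where on the path that saddle point lies.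

What could be reasoned from the structures alone? The forecaster judged that a large release of energy should drive the step. It expected a barrier a little above that of the unsubstituted case since N6 would have to approach a substituted carbon and the dipole would have to bend. The forecaster thought that the carbon end of partner A would be the nucleophilic terminus and would reach for the open methylene C9. It expected C3-C9 to be the shorter of the two contacts, and it expected N6-C5 to stay the longer because C5 would be less eager. Both distances should stay long compared with the final bonds. The forecaster concluded that the partners would keep most of their original geometry, so the transition state should sit early on the path.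

Now the calculation, and a prior question: is there one saddle point to talk about? The optimised transition state has a single imaginary frequency of 362i cm-1, and along the path the bonds change in one stage.

Before any height can be trusted, its terms have to be fixed. Unless something else is named, an energy here is an electronic energy at ωB97M-V/def2-TZVP on geometries from B3LYP-D3(BJ)/def2-SVP in the gas phase and a barrier is counted from the separated molecules. Between the two ends of the path lies a reaction energy of -69.4 kcal/mol in electronic energy between the separate, relaxed molecules of the two sides at ωB97M-V/def2-TZVP//B3LYP-D3(BJ)/def2-SVP in the gas phase. What does it cost to bend the partners into place? The electronic distortion energy of partner A at B3LYP-D3(BJ)/def2-SVP in the gas phase, 11.3 kcal/mol, is larger than that of partner B, 5.1 kcal/mol. Against that bill stands an electronic interaction energy of -11.7 kcal/mol between the two distorted partners at the transition state at B3LYP-D3(BJ)/def2-SVP in the gas phase. The 11.3 kcal/mol of electronic energy to distort partner A, the 5.1 kcal/mol of electronic energy to distort partner B and the electronic interaction energy of -11.7 kcal/mol between them add up to the barrier of 4.7 kcal/mol in electronic energy above the separated molecules at B3LYP-D3(BJ)/def2-SVP in the gas phase. The number that answers the question of height is an 8.5 kcal/mol barrier in electronic energy above the separated molecules at ωB97M-V/def2-TZVP//B3LYP-D3(BJ)/def2-SVP in the gas phase. The blind forecast of 13.0 kcal/mol for the barrier in electronic energy above the separated molecules at ωB97M-V/def2-TZVP//B3LYP-D3(BJ)/def2-SVP in the gas phase was 4.5 kcal/mol too high.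

Next, the geometry of the contacts, starting from the carbon end. The finished ring has C3-C9 measuring 1.51 Å at the product end of the path, and the saddle point has C3-C9 measuring 2.27 Å at the transition state. The forecast of 2.18 Å for C3-C9 was 0.09 Å too short, which counts as a hit. At the nitrogen end, the finished ring has N6-C5 measuring 1.49 Å at the product end of the path, and the saddle point has N6-C5 measuring 2.54 Å at the transition state. The forecast of 2.50 Å for N6-C5 was 0.04 Å too short, which counts as a hit.

Lengths alone leave the electronic side of the matter unsettled, and that side takes a definition. Charges are IAO charges and bond orders are Wiberg bond orders in the IAO basis, at B3LYP-D3(BJ)/def2-SVP. What do the frontier orbitals offer? Partner A brings the HOMO of partner A at -6.5 eV at B3LYP-D3(BJ)/def2-SVP and the LUMO of partner A at -0.7 eV at B3LYP-D3(BJ)/def2-SVP. Partner B brings the HOMO of partner B at -6.6 eV at B3LYP-D3(BJ)/def2-SVP and the LUMO of partner B at 0.5 eV at B3LYP-D3(BJ)/def2-SVP. Of the two pairings, the gap from the HOMO of partner B to the LUMO of partner A at B3LYP-D3(BJ)/def2-SVP, 6.0 eV, is smaller than the gap from the HOMO of partner A to the LUMO of partner B at B3LYP-D3(BJ)/def2-SVP, 7.0 eV. Has charge moved between the partners by the saddle point? Partner A has taken up 0.03 e of charge at the transition state, and partner B has given up 0.03 e of charge at the transition state.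

What do the bonds themselves look like there? The ring-forming contacts show C3-C9 with a bond order of 0.27 at the transition state and N6-C5 with a bond order of 0.17. Elsewhere among the reacting atoms the structure has C3-N8 with a bond order of 2.09, C9-C5 with a bond order of 1.65 and N8-N6 with a bond order of 1.48. Which motion carries the system over the top? C3-C9 makes up 75% of the stretching of the two forming bonds in the imaginary mode, and N6-C5 makes up 25% of the stretching of the two forming bonds in the imaginary mode.

One question remains, and it needs the distance covered in bond order. C3-C9 has covered 27% of the way to its product bond order at the transition state, and N6-C5 has covered 18% of the way to its product bond order. On average the two forming bonds stand at 22% of their change in bond order, with a synchronicity of 0.80 at the transition state. Where, then, does the saddle point stand on the path? The blind forecast that the transition state would be early holds: the saddle point is early.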